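The forecaster reasoned from this drawing: `C[N+:1](=[CH2:4])[N-:6]C(=O)C(F)(F)F.C[C:9]#[C:8]CC#N>>C[N:1]1[CH2:4][C:9](C)=[C:8](CC#N)[N:6]1C(=O)C(F)(F)F`. The step drawn here, read from left to right, is a 1,3-dipolar cycloaddition of an azomethine imine to an alkyne. Partner A is `[CH2:4]=[N+:1](C)[N-:6]C(=O)C(F)(F)F`, which bears N1, C4 and N6, and partner B is `C[C:9]#[C:8]CC#N`, which bears C8 and C9. In partner A, N1 carries a methyl group, is joined to the methylene end C4 by a double bond and to N6 by a single bond, and bears the formal positive charge. N6 bears the formal negative charge and the trifluoroacetyl group. In partner B, C9 and C8 are linked by a triple bond; C9 bears a methyl group and C8 a cyanomethyl group. Bonds C4-C9 and N6-C8 form, C4-N1 drops to a single bond and C9-C8 drops to a double bond. The product carries a five-membered ring.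

The forecaster expected the trifluoroacetyl group to draw the negative charge of N6 into the carbonyl. It reasoned that this would leave partner A less nucleophilic than a dipole with an alkyl group on N6. The forecaster judged partner B to be essentially unactivated. It argued that the methyl group would donate mildly and that the cyanomethyl group would withdraw weakly through one saturated carbon. The barrier should therefore exceed that of an activated alkyne and stay below that of a stepwise process. The forecaster expected C4 to be the electrophilic end of the dipole and to pair with the methyl-bearing carbon C9. It reasoned that N6 would lag because its lone pair would be tied up in the amide. C4-C9 was thus expected to be the shorter forming bond and N6-C8 the longer one. The forecaster judged that both distances would stay beyond their final values yet within bonding reach. It expected the alkyne to be only partly bent. The forecaster concluded that the transition state would sit about midway along the path, that is central.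

The energy of the climb is the next question. The level is ωB97M-V/def2-TZVP//B3LYP-D3(BJ)/def2-SVP in the gas phase, the energies are given in enthalpy and a barrier is counted from the separated molecules, unless something else is named. The climb to the saddle point divides into distortion and interaction. In the calculation, the 21.8 kcal/mol of electronic energy to distort partner A, the 9.5 kcal/mol of electronic energy to distort partner B and the electronic interaction energy of -22.4 kcal/mol between them add up to the barrier of 8.9 kcal/mol in electronic energy above the separated molecules at B3LYP-D3(BJ)/def2-SVP in the gas phase. Of the two partners, the electronic distortion energy of partner B at B3LYP-D3(BJ)/def2-SVP in the gas phase, 9.5 kcal/mol, is smaller than that of partner A, 21.8 kcal/mol. A continuum medium enters next. At B3LYP-D3(BJ)/def2-SVP, in electronic energy, the SMD (solvation model based on density) continuum model of toluene in place of the gas phase raises the barrier, counted from the separated molecules, by 1.9 kcal/mol. At B3LYP-D3(BJ)/def2-SVP, in electronic energy, the SMD (solvation model based on density) continuum model of acetonitrile in place of the gas phase raises the barrier, counted from the separated molecules, by 3.3 kcal/mol. Now the barrier itself, across functionals and basis sets. The barrier in enthalpy above the separated molecules in the gas phase, always with the saddle point and the minima on both sides as optimised at B3LYP-D3(BJ)/def2-SVP, comes to 9.4 kcal/mol at B3LYP-D3(BJ)/def2-SVP, 19.1 kcal/mol at B3LYP/6-31G(d), 8.7 kcal/mol at B3LYP-D3(BJ)/6-31G(d), 17.1 kcal/mol at M06-2X/def2-TZVP and 15.3 kcal/mol at ωB97M-V/def2-TZVP. The blind forecast of 20.0 kcal/mol for the barrier in enthalpy above the separated molecules at ωB97M-V/def2-TZVP//B3LYP-D3(BJ)/def2-SVP in the gas phase turned out 4.7 kcal/mol too high. Past the saddle point the path arrives at a reaction energy of -56.9 kcal/mol at ωB97M-V/def2-TZVP//B3LYP-D3(BJ)/def2-SVP in the gas phase, in enthalpy, between the separate, relaxed molecules of the two sides.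

Now the geometry of the saddle point and its two new contacts. The optimised structure has C4-C9 measuring 2.27 Å at the transition state. The forecast of 2.18 Å for C4-C9 turned out 0.09 Å too short, which counts as a hit. Across the other new contact, the computed geometry has N6-C8 measuring 2.30 Å. The forecast of 2.30 Å for N6-C8 turned out exactly right, which counts as a hit. Ring closure leaves C4-C9 measuring 1.52 Å at the product end of the path and N6-C8 measuring 1.43 Å.

The bond orders are of Wiberg's kind, in the IAO basis and the charges are IAO charges, at B3LYP-D3(BJ)/def2-SVP. The two new contacts carry C4-C9 with a bond order of 0.28 at the transition state and N6-C8 with a bond order of 0.21. The old multiple bonds show C4-N1 with a bond order of 1.45 and C9-C8 with a bond order of 2.50. Along the path the bonds change in one stage. The saddle point has a synchronicity of 0.87 at the transition state. C4-C9 stands at 28% of its change in bond order at the transition state, and N6-C8 stands at 21% of its change in bond order. The two forming bonds have made 25% of their change in bond order on average. The blind forecast that the transition state would be central does not hold: the saddle point is early.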